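In `CC[C:7](=[O:4])[CH-:9][N+:5]#[C:8]COC(C)=O>>CC[c:7]1[o:4][c:8](COC(C)=O)[n:5][cH:9]1`, one bond has to be made, C8-O4, and none of the drawn bonds has to be broken outright. The left-hand structure is an open chain: O4 is drawn double to C7, C7 is joined to C9, which carries the formal negative charge, C9 is joined to N5, which carries the formal positive charge, and N5 is drawn triple to C8. C8 also bears the methylene group with the ester on it, and C7 bears the ethyl group. O4 and C8 are the two ends of that chain, so a new bond between them closes a ring. The right-hand structure has five ring atoms, O4, C8, N5, C9 and C7, and no formal charges. C8-N5 and C7-O4 are drawn triple and double on the left and as ring bonds on the right, and C9-C7 goes from a drawn single bond to a ring bond. The step drawn here, read from left to right, is a ring closure of a C-acyl nitrile ylide to an oxazole.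

How high is the barrier to this closure, and how far does that number differ from level to level? The saddle point and the minima on either side were optimised at B3LYP-D3(BJ)/def2-SVP, and PBE0-D3(BJ)/def2-TZVP and ωB97M-V/def2-TZVP enter as single points on those geometries. The setting, unless another is named: electronic energy, B3LYP-D3(BJ)/def2-SVP, the gas phase, with a barrier measured from the reactant at its lowest located minimum. In the calculation, closing C8-O4 takes a barrier of 5.2 kcal/mol in electronic energy above the reactant at its lowest located minimum at B3LYP-D3(BJ)/def2-SVP in the gas phase. The first single point returns a barrier of 4.5 kcal/mol in electronic energy above the reactant at its lowest located minimum at PBE0-D3(BJ)/def2-TZVP//B3LYP-D3(BJ)/def2-SVP in the gas phase. The second single point returns a barrier of 3.6 kcal/mol in electronic energy above the reactant at its lowest located minimum at ωB97M-V/def2-TZVP//B3LYP-D3(BJ)/def2-SVP in the gas phase.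

Now the other end of the path: what energy separates the open chain from the ring? The optimised pair of minima carries a -36.6 kcal/mol reaction energy in electronic energy between the reactant and the product, each at its lowest located minimum at B3LYP-D3(BJ)/def2-SVP in the gas phase. The first single point assigns the step a -42.5 kcal/mol reaction energy in electronic energy between the reactant and the product, each at its lowest located minimum at PBE0-D3(BJ)/def2-TZVP//B3LYP-D3(BJ)/def2-SVP in the gas phase. The second assigns it a -45.0 kcal/mol reaction energy in electronic energy between the reactant and the product, each at its lowest located minimum at ωB97M-V/def2-TZVP//B3LYP-D3(BJ)/def2-SVP in the gas phase.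

What is shown is limited to these three levels at this one saddle point. Which of them lies closest to the true barrier remains an open question here. How far does each barrier stand from the value at the level of the geometry? Taking the levels in the order used so far, going from B3LYP-D3(BJ)/def2-SVP to PBE0-D3(BJ)/def2-TZVP//B3LYP-D3(BJ)/def2-SVP, in electronic energy in the gas phase, moves the barrier, counted from the reactant at its lowest located minimum, by 0.7 kcal/mol: the two values count as about the same. For the remaining single point, going from B3LYP-D3(BJ)/def2-SVP to ωB97M-V/def2-TZVP//B3LYP-D3(BJ)/def2-SVP, in electronic energy in the gas phase, lowers the barrier, counted from the reactant at its lowest located minimum, by 1.6 kcal/mol.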